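We begin at the reactant end of the path, with both molecules on the board and every bond as drawn: `CC/[CH:8]=[N+:2](/C)[O-:5].C[C:1](C(=O)C(F)(F)F)=[CH2:3]>>CC[C@@H:8]1[N:2](C)[O:5][C@:1](C)(C(=O)C(F)(F)F)[CH2:3]1`.

As drawn, from left to right, this step is a 1,3-dipolar cycloaddition of a nitrone to an alkene.

Take the nitrone on the left. C8 carries an ethyl group and a hydrogen and stands double-bonded to N2. N2 carries a methyl group and a formal positive charge, and it is joined to O5, which carries a formal negative charge. Now the alkene. C1 carries a methyl group and a trifluoroacetyl group, and its double bond runs to C3, a methylene end.

On the right of the arrow stands one molecule with a five-membered ring. Walking round that ring, we pass C8, N2, O5, C1 and C3, then come back to C8. O5 now stands between N2 and C1, and C3 stands between C8 and C1. Reading the two sides against each other, we see two bonds form, C8-C3 and O5-C1. C8-N2 drops to a single bond, and so does C3-C1. The ethyl group on C8, the methyl group on N2, and the methyl and trifluoroacetyl groups on C1 stay on the atoms that carry them as drawn. The path we follow runs through an exo transition state, with the trifluoroacetyl carbonyl group s-cis to the C3-C1 double bond.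

The board leaves open how the new bonds grow along the path and how high the path climbs. We agree on two conventions. The level is B3LYP-D3(BJ)/def2-SVP in the gas phase, the energies are given in electronic energy and a barrier is counted from the complex of the two partners, unless something else is named. By bond order is meant the Wiberg bond order in the IAO basis.

We keep our eyes on the pairs C8 and C3, O5 and C1. In the calculation, once 3% of the stretch of the path in which the bonds change lies behind, the electronic energy at B3LYP-D3(BJ)/def2-SVP in the gas phase has come to 7.8 kcal/mol above the complex of the two partners; C8-C3 measures 2.68 Å (bond order 0.07), O5-C1 measures 2.65 Å (0.04).

Where on the path does the transition state lie? The transition state comes at 45% of the stretch of the path in which the bonds change.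

How high does it stand? The calculation gives it a barrier of 16.3 kcal/mol in electronic energy above the complex of the two partners at B3LYP-D3(BJ)/def2-SVP in the gas phase. Beside it we set a barrier of 20.1 kcal/mol in electronic energy above the complex of the two partners at ωB97M-V/def2-TZVP//B3LYP-D3(BJ)/def2-SVP in the gas phase.

How far have the two forming bonds come at the transition state? At the transition state the two forming bonds stand, on average, at 38% of their change in bond order; under 40% counts as early and over 60% as late, so it is early; the per cent of the stretch measures something else, the place on the way.

Do C8-C3 and O5-C1 change in one go, or one after the other? Along the path O5-C1 lags behind C8-C3.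

By what point has each of the two made half of its change? C8-C3 has made half of its change by 45% of the stretch of the path in which the bonds change, and O5-C1 has made half of its change by 69% of that stretch.

The path has a single stage.

We look once again at C8-C3 and O5-C1. On the path, once 50% of the stretch of the path in which the bonds change lies behind, the electronic energy at B3LYP-D3(BJ)/def2-SVP in the gas phase has come to 15.7 kcal/mol above the complex of the two partners; C8-C3 measures 1.93 Å (bond order 0.60), O5-C1 measures 2.29 Å (0.29).

The point at 50% of that stretch is not the path's end: its energy stands 27.7 kcal/mol above the minimum at the product end of the path.

For the whole step we write a reaction energy of -12.0 kcal/mol in electronic energy between the minima at the two ends of the path at B3LYP-D3(BJ)/def2-SVP in the gas phase.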